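Question: how high is the barrier of the step `Cl/[CH:2]=[CH:1]/[CH:7]=[CH2:6].C[C:8](C)=[CH:3]C(=O)C(F)(F)F>>C[C:8]1(C)[C@H:2](Cl)[CH:1]=[CH:7][CH2:6][C@@H:3]1C(=O)C(F)(F)F`, and which numbers can stand for it?

The reacting atoms form a ring of six atoms: C6, C7, C1, C2, C8 and C3. C2 carries the chlorine, C8 carries two methyl groups, and C3 carries the trifluoroacetyl group. As drawn, from left to right, this step is a Diels-Alder reaction. Two bonds form, C6-C3 and C2-C8. C1-C2 drops to a single bond, C6-C7 drops to a single bond, C3-C8 drops to a single bond, and C7-C1 rises to a double bond. The saddle point of this path is endo, with the carbonyl of the trifluoroacetyl group s-cis to the reacting C3-C8 double bond.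

How high does that saddle point stand? How does its number move with the kind of energy, and with the point from which the count starts?

For the height, unless the sentence names something else, read every energy as electronic energy at ωB97M-V/def2-TZVP on geometries from B3LYP-D3(BJ)/def2-SVP in the gas phase and every barrier as measured from the separated molecules. The calculation finds a barrier of 21.0 kcal/mol at ωB97M-V/def2-TZVP//B3LYP-D3(BJ)/def2-SVP in the gas phase, in electronic energy, above the separated molecules. Zero-point energy is the next kind, and with it the saddle point stands at a barrier of 23.2 kcal/mol at ωB97M-V/def2-TZVP//B3LYP-D3(BJ)/def2-SVP in the gas phase, in electronic energy with zero-point energy, above the separated molecules. Enthalpy brings a barrier of 22.1 kcal/mol at ωB97M-V/def2-TZVP//B3LYP-D3(BJ)/def2-SVP in the gas phase, in enthalpy, above the separated molecules. Free energy then comes out as a barrier of 37.9 kcal/mol at ωB97M-V/def2-TZVP//B3LYP-D3(BJ)/def2-SVP in the gas phase, in free energy (harmonic, 1 atm), above the separated molecules. The treatment of the low modes after Grimme gives a barrier of 38.3 kcal/mol at ωB97M-V/def2-TZVP//B3LYP-D3(BJ)/def2-SVP in the gas phase, in free energy (low modes after Grimme, 1 atm), above the separated molecules.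

The standard state of a free energy for dissolved species is the fixed reference concentration at which each species is taken to stand. On that footing the harmonic treatment gives a barrier of 36.0 kcal/mol at ωB97M-V/def2-TZVP//B3LYP-D3(BJ)/def2-SVP in the gas phase, in free energy (harmonic, 1 M), above the separated molecules. The Grimme treatment on the same footing gives a barrier of 36.4 kcal/mol at ωB97M-V/def2-TZVP//B3LYP-D3(BJ)/def2-SVP in the gas phase, in free energy (low modes after Grimme, 1 M), above the separated molecules.

From where is the count made? The two partners also form a complex, and this minimum at the reactant end of the path is a starting point of its own. The saddle point then stands at a barrier of 24.4 kcal/mol at ωB97M-V/def2-TZVP//B3LYP-D3(BJ)/def2-SVP in the gas phase, in electronic energy, above the complex of the two partners. The harmonic free energy from this same minimum gives a barrier of 28.8 kcal/mol at ωB97M-V/def2-TZVP//B3LYP-D3(BJ)/def2-SVP in the gas phase, in free energy (harmonic, 1 M), above the complex of the two partners. The Grimme treatment gives a barrier of 27.9 kcal/mol at ωB97M-V/def2-TZVP//B3LYP-D3(BJ)/def2-SVP in the gas phase, in free energy (low modes after Grimme, 1 M), above the complex of the two partners. Counted from the complex of the two partners the barrier in electronic energy at B3LYP-D3(BJ)/def2-SVP in the gas phase is 6.8 kcal/mol higher than counted from the separated molecules. Keep basis-set superposition in mind: with a double-zeta basis, partners that sit close use each other's basis functions, so the complex and the saddle point both come out a few kcal/mol too low relative to the separated molecules.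

The step has a reaction energy of -25.6 kcal/mol at B3LYP-D3(BJ)/def2-SVP in the gas phase, in electronic energy, between the minima at the two ends of the path. It also has a reaction energy of -31.1 kcal/mol at ωB97M-V/def2-TZVP//B3LYP-D3(BJ)/def2-SVP in the gas phase, in electronic energy, between the minima at the two ends of the path.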